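`CC(C)(C)C[S:3][O:9][CH2:6][C:8]#[C:5]C(F)(F)F`

A neopentyl group sits on S3 and a trifluoromethyl group on C5 in the step `CC(C)(C)C[S:3][O:9][CH2:6][C:8]#[C:5]C(F)(F)F>>CC(C)(C)C[S@@:3](=[O:9])[C:5](C(F)(F)F)=[C:8]=[CH2:6]`. The step drawn here, read from left to right, is a [2,3]-sigmatropic rearrangement of a propargylic sulfenate to an allenyl sulfoxide. The reactant `CC(C)(C)C[S:3][O:9][CH2:6][C:8]#[C:5]C(F)(F)F` is an open chain with no ring. S3 carries the neopentyl group through that group's methylene carbon and is singly bonded to O9, its only other neighbour. O9 is joined by a single bond to C6, a methylene carbon with two hydrogens. C6 is singly bonded to C8, and C8 is triply bonded to C5. C5 bears the trifluoromethyl group and no hydrogen, while C8 has no substituent beyond its two carbon neighbours. The tert-butyl end of the neopentyl group stands one carbon away from S3 and holds no reacting atom.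

Five atoms take part: S3, O9, C6, C8 and C5. S3 and C5 share no bond in the reactant, and the chain between them runs through O9, C6 and C8. C5-S3 forms as a new bond from sulfur to the trifluoromethyl-bearing alkyne carbon. C6-O9 breaks. O9-S3 rises to a double bond, C8-C6 rises to a double bond, and C5-C8 drops to a double bond. At the saddle point the reacting atoms form a ring of five atoms. The product `[CH2:6]=[C:8]=[C:5]([S@:3](=[O:9])CC(C)(C)C)C(F)(F)F` has a sulfoxide oxygen on S3, which is drawn with a defined configuration, and a new sulfur substituent on C5, which now stands at one end of an allene with a methylene end at C6.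

Counted from the reactant at its lowest located minimum: electronic energies, gas phase, geometries from B3LYP-D3(BJ)/def2-SVP throughout. At B3LYP-D3(BJ)/def2-SVP this step's barrier is 19.0 kcal/mol, at B3LYP-D3(BJ)/def2-TZVP 12.8 kcal/mol: a move by -6.2 kcal/mol. The 42 steps of its class computed alike show -5.3 kcal/mol in the median for that change, eight of ten between -6.0 kcal/mol and -4.3 kcal/mol: this step lies under the lower end of that span. In eight of ten or more of these steps the class's median, added to the barrier at B3LYP-D3(BJ)/def2-SVP, gave the barrier at B3LYP-D3(BJ)/def2-TZVP to within 1.0 kcal/mol: on a next step of the class computed alike allow for that much. For this step the sum is 13.7 kcal/mol and the barrier at B3LYP-D3(BJ)/def2-TZVP 12.8 kcal/mol: 0.9 kcal/mol apart, within the allowance; that allowance is the span's longer side: a step can lie beyond the nearer end of the span and within the allowance; with nothing added the two barriers lie 6.2 kcal/mol apart; this step is one of the 42 steps counted.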